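In `C[C:7](=[CH2:6])[C:5](F)=[CH2:3].COC(OC)[CH:2]=[O:1]>>COC(OC)[C@H:2]1[CH2:6][C:7](C)=[C:5](F)[CH2:3][O:1]1`, C7 carries a methyl group and C5 a fluorine atom, and these are the two inner carbons of the diene. The diene ends C6 and C3 are unsubstituted methylene carbons. The aldehyde carbon C2 carries a hydrogen and a dimethoxymethyl group, and O1 is its carbonyl oxygen. The step drawn here, read from left to right, is a hetero-Diels-Alder reaction of a diene with a heterodienophile. As drawn, C6-C2 and C3-O1 form in this step and close a ring of six atoms. C7-C5 rises to a double bond, C6-C7 and C5-C3 drop to single bonds, and C2-O1 drops to a single bond.

The forecaster reasoned that the methyl group would donate modestly and would raise the diene energy slightly. It thought that this would lower the barrier a little. The forecaster judged that the fluorine would be inductively withdrawing and also a pi donor; it expected only a small influence on the barrier. The forecaster reasoned that the dimethoxymethyl group would withdraw inductively and would make C2 a somewhat better electrophile than in a plain alkyl aldehyde. It argued that the aldehyde would still be only mildly activated with no conjugating acceptor present. The forecaster pictured a thermal uncatalysed step. The forecaster reasoned that three pi bonds would be traded for two new single bonds and a substituted ring alkene. It expected the strength of the carbon-oxygen pi bond to make the step less exothermic than an all-carbon cycloaddition.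

How high is the climb to the saddle point? What follows is electronic energy at ωB97M-V/def2-TZVP on geometries from B3LYP-D3(BJ)/def2-SVP in the gas phase, with each barrier counted from the separated molecules, wherever nothing else is named. The climb comes out as a barrier of 22.6 kcal/mol at ωB97M-V/def2-TZVP//B3LYP-D3(BJ)/def2-SVP in the gas phase, in electronic energy, above the separated molecules. The blind forecast of 28.0 kcal/mol for the barrier in electronic energy above the separated molecules at ωB97M-V/def2-TZVP//B3LYP-D3(BJ)/def2-SVP in the gas phase proved 5.4 kcal/mol too high. Other levels can be applied to the same geometries. With the saddle point and the minima on both sides kept as optimised at B3LYP-D3(BJ)/def2-SVP, the barrier in electronic energy above the separated molecules in the gas phase comes to 15.9 kcal/mol at B3LYP-D3(BJ)/def2-SVP, 18.6 kcal/mol at M06-2X/6-31G(d), 23.4 kcal/mol at ωB97X-D/def2-TZVP and 22.6 kcal/mol at ωB97M-V/def2-TZVP. For the same geometries, set against B3LYP-D3(BJ)/def2-SVP, M06-2X/6-31G(d)//B3LYP-D3(BJ)/def2-SVP raises the barrier, counted from the separated molecules, by 2.7 kcal/mol; both barriers are in electronic energy in the gas phase. Likewise, set against B3LYP-D3(BJ)/def2-SVP, ωB97X-D/def2-TZVP//B3LYP-D3(BJ)/def2-SVP raises the barrier, counted from the separated molecules, by 7.5 kcal/mol; both barriers are in electronic energy in the gas phase.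

Where does the step lead? The step leads to a -30.4 kcal/mol reaction energy at ωB97M-V/def2-TZVP//B3LYP-D3(BJ)/def2-SVP in the gas phase, in electronic energy, between the separate, relaxed molecules of the two sides. The blind forecast of -20.0 kcal/mol for the reaction energy in electronic energy between the separate, relaxed molecules of the two sides at ωB97M-V/def2-TZVP//B3LYP-D3(BJ)/def2-SVP in the gas phase proved 10.4 kcal/mol too high. The calculation finds a -25.2 kcal/mol reaction energy at ωB97M-V/def2-TZVP//B3LYP-D3(BJ)/def2-SVP in the gas phase, in electronic energy, between the minima at the two ends of the path. It also gives a -24.2 kcal/mol reaction energy at B3LYP-D3(BJ)/def2-SVP in the gas phase, in electronic energy, between the minima at the two ends of the path.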